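The question is which bonds change in this step, and what margin to keep on the barrier of a further step of its class. The drawing `CC(=O)N(C)[C:8]1=[C:1](C)[CH2:4][C:9](=[O:7])[CH2:2]1>>CC(=O)N(C)[C:8]([C:1](C)=[CH2:4])=[CH2:2].[C-:9]#[O+:7]` shows the groups on and next to the reacting atoms. The step drawn here, read from left to right, is a cheletropic loss of carbon monoxide from a cyclic ketone to a diene. The reactant is a ketone with a five-membered ring, whose carbonyl carbon C9 carries O7 and is bonded to two methylene carbons, C4 and C2. Next to C4 stands C1, which bears a methyl group. Next to C2 stands C8, which bears an amide nitrogen with a methyl group and an acetyl group. A ring double bond joins C1 and C8. The bonds C4-C9 and C2-C9 break, and C9 departs with O7 as carbon monoxide, drawn with a triple bond between the two atoms. C4-C1 rises to a double bond, C8-C2 rises to a double bond, and C1-C8 drops to a single bond. The other product is an open-chain diene with C4 and C2 as its methylene ends. Every barrier is taken from the reactant at its lowest located minimum; nothing was optimised in a solvent model: the gas-phase geometries are kept, and the energy in such a model is computed on them as they are; barriers are told in electronic energy, at B3LYP-D3(BJ)/def2-SVP. For this step a barrier of 58.1 kcal/mol in a conductor-like polarizable continuum model of acetonitrile stands beside one of 59.9 kcal/mol in the SMD (solvation model based on density) continuum model of acetonitrile, a shift of +1.8 kcal/mol with the change of model. Taking the 453 counted steps of the class together, eight of ten shifts lie from +1.0 kcal/mol to +2.1 kcal/mol, around a median of +1.3 kcal/mol; this step is one of the counted; it lies within that span. For a further step that belongs to this class, to get the barrier in the SMD model of acetonitrile, add 1.3 kcal/mol to the one in the conductor-like model of acetonitrile; the margin on that is 0.8 kcal/mol, the span's greatest distance from the median; the margin tells how well the one model's barrier can stand in for the other's, nothing on either model's accuracy; at 0.8 kcal/mol the margin is over half of the median's 1.3 kcal/mol: the rule says which way the barrier shifts rather than how far. Worked through for this step, 58.1 kcal/mol plus 1.3 kcal/mol equals 59.4 kcal/mol, and the calculation in the SMD model of acetonitrile has 59.9 kcal/mol; the two lie 0.5 kcal/mol apart, inside the margin; the barrier in the conductor-like model of acetonitrile, left as it is, lies 1.8 kcal/mol from the value computed in the SMD model of acetonitrile.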